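`C[c:6]1[n:2][n:1][n:9](-c2ccc(C3CCC3)cc2)[n:4]1`

The tetrazole ring of the reactant carries two substituents: a methyl group on C6 and, on N9, a phenyl ring that bears a cyclobutyl group at its para position. N1, N2 and N4, the other three ring atoms, carry no substituent. The reaction as drawn is `C[c:6]1[n:2][n:1][n:9](-c2ccc(C3CCC3)cc2)[n:4]1>>C[C:6]#[N+:4][N-:9]c1ccc(C2CCC2)cc1.[N:2]#[N:1]`. As drawn, from left to right, this step is a loss of dinitrogen from a 2-substituted tetrazole to a nitrile imine. The left side is the single molecule `C[c:6]1[n:2][n:1][n:9](-c2ccc(C3CCC3)cc2)[n:4]1`, whose five-membered ring holds one carbon atom and four nitrogen atoms in the sequence C6, N2, N1, N9, N4. The right side holds two molecules, the nitrile imine `C[C:6]#[N+:4][N-:9]c1ccc(C2CCC2)cc1` and dinitrogen `[N:2]#[N:1]`. Two bonds break, C6-N2 and N9-N1, both of them ring bonds. Their loss opens the ring and cuts the N1-N2 unit out of it as dinitrogen, in which N1-N2 is drawn as a triple bond. No bond forms between atoms that are unbonded in the reactant. C6-N4, a ring bond on the left side, is drawn as a triple bond on the right side. In the nitrile imine, N4 carries a formal positive charge and N9 a formal negative charge, whereas the reactant is drawn with no formal charge at any atom. Each reaction energy is the difference between the separate, relaxed molecules of the two sides: what the product side has, less what the reactant side has; in this class one molecule becomes two; a single level serves throughout, B3LYP-D3(BJ)/def2-SVP in the gas phase, for geometries and harmonic frequencies too. This step's reaction energy is 22.2 kcal/mol in electronic energy and 17.2 kcal/mol with zero-point energy: a correction of -5.0 kcal/mol. Every vibration keeps some energy even at absolute zero, its zero-point energy; two molecules made from one have fewer vibrations together than the one had. Over all 8,144 computed steps in which one molecule becomes two, whatever their class, none larger than 24 non-hydrogen atoms, the corrections have their median at -3.8 kcal/mol; -5.0 kcal/mol to -2.4 kcal/mol holds four in five; for any such step of a class not counted here: take 3.8 kcal/mol off its electronic reaction energy; margin 1.4 kcal/mol. In this class by itself 274 steps are counted: a median correction of -5.2 kcal/mol, with four in five from -5.4 kcal/mol to -4.8 kcal/mol; the step told here stands inside that range. The class's rule gives a further step's reaction energy with zero-point energy as its electronic reaction energy less 5.2 kcal/mol, give or take 0.4 kcal/mol, that range's farthest reach from its median; what the margin covers is the correction's spread, not the error of a reaction energy. This step by the coarser rule: 18.4 kcal/mol, against 17.2 kcal/mol from the calculation, a gap of 1.2 kcal/mol, inside that rule's margin of 1.4 kcal/mol. The class's rule yields 22.2 kcal/mol less 5.2 kcal/mol, that is 17.0 kcal/mol, and leaves 0.2 kcal/mol to the computed 17.2 kcal/mol: inside the class's margin of 0.4 kcal/mol; the nearer estimate is the class's.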